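The bonds to be made and broken are read from the reaction as drawn: `C/[N:4]=[CH:7]/[CH-:8][N+:1]#[C:9]c1ccc(C(F)(F)F)cc1>>C[n:4]1[cH:7][cH:8][n:1][c:9]1-c1ccc(C(F)(F)F)cc1`. The step drawn here, read from left to right, is a ring closure of a C-imidoyl nitrile ylide to an imidazole. One bond forms, C9-N4, and no bond is drawn as breaking. The reactant is an open chain whose labelled atoms run in the sequence N4, C7, C8, N1, C9, and the two ends of that sequence are the atoms that join. N4 carries a methyl group and is drawn with a double bond to C7. C7 bears one hydrogen and is joined by a single bond to C8. C8 bears one hydrogen and the formal negative charge, and it is singly bonded to N1. N1 bears the formal positive charge and is joined to C9 by a triple bond. C9 carries a benzene ring, which has a trifluoromethyl group at the position opposite C9. In the step, C7-N4 drops to a single bond. C8-C7 rises to a double bond in a Kekulé drawing of the product, and C9-N1, triple in the reactant, is a double bond in that drawing. New in the product is the five-membered ring closed by C9-N4, and the molecule now carries formal charges on none of its atoms. N4 now bears the methyl group, C7 and C9, while C9 now bears N1, N4 and the benzene ring.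

Counted from the reactant at its lowest located minimum: electronic energies, gas phase, geometries from B3LYP-D3(BJ)/def2-SVP throughout. This step's barrier reads 2.6 kcal/mol at B3LYP/def2-SVP and 1.6 kcal/mol at B3LYP-D3(BJ)/def2-SVP, a move by -1.0 kcal/mol. In its class the 77 steps computed alike have a median move of -1.0 kcal/mol; the middle eight tenths reach from -1.4 kcal/mol to -0.4 kcal/mol: this step lies inside that span. For a next step computed alike, put the B3LYP-D3(BJ)/def2-SVP barrier at the B3LYP/def2-SVP barrier plus the class's median, allowance 0.6 kcal/mol: eight of ten or more of the counted steps lay inside. Left as they are, this step's two barriers are 1.0 kcal/mol apart; once the median is added the distance is 0.0 kcal/mol (the sum: 1.6 kcal/mol): within the allowance. The 77 steps counted include this step.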